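Start with what is drawn. The reactant `C[CH2:5][CH2:3][O:2][CH2:4][NH2:7]` is a propyl ether of an aminomethyl group. C4 is a methylene carbon that carries the amino nitrogen N7 on one side and the ether oxygen O2 on the other. O2 is bonded to a second methylene, C3, and C3 is bonded to C5, the methylene that bears the terminal methyl group. H7 is one of the hydrogens on N7. The products are three small molecules: `C=N`, `C=O` and `CC`.

To get there, three bonds break and one forms. N7-H7 breaks, C4-O2 breaks, C3-C5 breaks, and C5-H7 forms. In the drawn products C4-N7 rises to a double bond and C3-O2 rises to a double bond. The six reacting atoms H7, N7, C4, O2, C3 and C5 make up the ring at the transition state.

What would one expect from these structures alone? The forecaster reasoned that the lone pair on nitrogen, sitting next to C4, would push toward that carbon and expel the oxygen without help from the other end of the chain. It reasoned that negative charge on the oxygen would then weaken the bond from C3 to C5, and that C5 would only after that be basic enough to take the hydrogen from nitrogen. The carbon-oxygen cleavage was therefore expected to come before the new carbon-hydrogen bond, and the forecaster pictured a path in two stages over one saddle. The forecaster judged that the bonds lost would be roughly paid back by the new bond to hydrogen and the two new double bonds, so the transition state should sit in the middle of the path. For the height, the forecaster argued that an open chain with no conjugation to assist should be costly to split into three pieces.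

Now to the path itself, with two conventions stated up front. On energies, barriers are counted from the minimum at the reactant end of the path; unless something else is named they are given in electronic energy, in the gas phase, at B3LYP-D3(BJ)/def2-SVP. On bonding, the bond orders are of Wiberg's kind, in the IAO basis.

The place to begin is the reactant end, with an eye on the four bonds of the ring that form or break. There, 2% into the stretch of the path in which the bonds change, the electronic energy at B3LYP-D3(BJ)/def2-SVP in the gas phase stands at 24.0 kcal/mol above the minimum at the reactant end of the path; C5-H7 is 2.10 Å long (bond order 0.01), N7-H7 is 1.02 Å long (0.90), C4-O2 is 1.59 Å long (0.81), C3-C5 is 1.71 Å long (0.95).

Next look at the middle of the stretch, and again at the two heavy-atom bonds beside the two bonds to H7. In the calculation, 50% into that stretch the energy stands at 76.6 kcal/mol; C5-H7 is 1.70 Å long (bond order 0.12), N7-H7 is 1.05 Å long (0.75), C4-O2 is 2.02 Å long (0.43), C3-C5 is 2.19 Å long (0.60).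

Where does the top of the climb lie? The transition state comes at 61% of the stretch of the path in which the bonds change. On its position: the blind forecast that the transition state would be central holds: judged by how far the bond changes have come, the transition state is central.

Do the bonds change one after the other? For the ether bond, C4-O2 reaches half of its change at 46% of the stretch of the path in which the bonds change, and for the new bond to hydrogen, C5-H7 reaches half of its change at 65% of that stretch. The blind forecast that C4-O2 would change before C5-H7 along the path holds: along the path C5-H7 lags behind C4-O2. The amino hydrogen's old bond can be set against the ether bond as well: along the path N7-H7 lags behind C4-O2. As to the form of the path, the blind forecast that the path would run in two stages does not hold: the path has a single stage.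

How high is the climb? The saddle point stands for a barrier of 81.3 kcal/mol in electronic energy above the minimum at the reactant end of the path at B3LYP-D3(BJ)/def2-SVP in the gas phase. A single-point energy on the same geometries yields a barrier of 89.0 kcal/mol in electronic energy above the minimum at the reactant end of the path at ωB97M-V/def2-TZVP//B3LYP-D3(BJ)/def2-SVP in the gas phase. Regarding the height, the blind forecast of 56.0 kcal/mol for the barrier in electronic energy above the minimum at the reactant end of the path at B3LYP-D3(BJ)/def2-SVP in the gas phase came out 25.3 kcal/mol too low.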